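The bonds to be made and broken in `C=C(C)[C:1](=O)[CH2:8][CH2:5]O>>O[CH:5]=[CH2:8].C=C(C)[CH:1]=O` can be read off the labels: C1-H5 forms, while C5-H5 and C8-C1 break. C5-C8 rises to a double bond. In the reactant `C=C(C)[C:1](=O)[CH2:8][CH2:5]O`, C1 is the carbonyl carbon and carries the isopropenyl group, C8 is the methylene group between C1 and C5, and C5 holds the hydroxyl group and the hydrogen H5. The carbonyl oxygen, the hydroxyl group and the isopropenyl group all stay on the atoms that bear them. C1, now bonded to the former H5, is the aldehyde carbon of `C=C(C)[CH:1]=O`, and C5 and C8 are the two carbons of the enol `[CH2:8]=[CH:5]O`. The transfer of H5 and the cleavage of C8-C1 fall in the same step, and at the saddle point the reacting atoms C1, C8, C5 and H5 form a ring of four atoms.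

The saddle point and the minima on both sides were optimised at B3LYP-D3(BJ)/def2-SVP in the gas phase. Every other level named here is a single point on those structures. How high is the barrier at the level of the geometry, and what does each single point give for this saddle point? Barriers are counted from the minimum at the reactant end of the path; unless something else is named they are given in electronic energy, in the gas phase, at B3LYP-D3(BJ)/def2-SVP. For the level of the geometry, the calculation finds a barrier in electronic energy above the minimum at the reactant end of the path at B3LYP-D3(BJ)/def2-SVP in the gas phase that comes to 71.7 kcal/mol. The single point that leaves out the dispersion term gives a barrier in electronic energy above the minimum at the reactant end of the path at B3LYP/def2-SVP//B3LYP-D3(BJ)/def2-SVP in the gas phase that comes to 72.0 kcal/mol. The next single point brings a barrier in electronic energy above the minimum at the reactant end of the path at M06-2X/def2-TZVP//B3LYP-D3(BJ)/def2-SVP in the gas phase that comes to 73.3 kcal/mol. The remaining single point delivers a barrier in electronic energy above the minimum at the reactant end of the path at ωB97M-V/def2-TZVP//B3LYP-D3(BJ)/def2-SVP in the gas phase that comes to 73.4 kcal/mol.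

What of the step as a whole, from the reactant to the two fragments? The level of the geometry assigns it a 17.0 kcal/mol reaction energy in electronic energy between the minima at the two ends of the path at B3LYP-D3(BJ)/def2-SVP in the gas phase. Leaving out the dispersion term yields a 15.7 kcal/mol reaction energy in electronic energy between the minima at the two ends of the path at B3LYP/def2-SVP//B3LYP-D3(BJ)/def2-SVP in the gas phase. The next single point has a 17.7 kcal/mol reaction energy in electronic energy between the minima at the two ends of the path at M06-2X/def2-TZVP//B3LYP-D3(BJ)/def2-SVP in the gas phase, and the remaining one has a 17.8 kcal/mol reaction energy in electronic energy between the minima at the two ends of the path at ωB97M-V/def2-TZVP//B3LYP-D3(BJ)/def2-SVP in the gas phase.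

How large is each shift of the barrier against the level of the geometry? Taking the dispersion term to begin with, at B3LYP-D3(BJ)/def2-SVP, in electronic energy, the D3(BJ) dispersion term moves the barrier, counted from the minimum at the reactant end of the path, by 0.3 kcal/mol, which counts as about the same. Next in the same order, going from B3LYP-D3(BJ)/def2-SVP to M06-2X/def2-TZVP//B3LYP-D3(BJ)/def2-SVP, in electronic energy in the gas phase, raises the barrier, counted from the minimum at the reactant end of the path, by 1.6 kcal/mol. Finally, going from B3LYP-D3(BJ)/def2-SVP to ωB97M-V/def2-TZVP//B3LYP-D3(BJ)/def2-SVP, in electronic energy in the gas phase, raises the barrier, counted from the minimum at the reactant end of the path, by 1.7 kcal/mol.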